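`c1csc([C:2]#[N+:6][O-:4])c1.CC(C)[C:8]#[CH:7]`

The ring of atoms in which the bonds change has five members at the saddle point, C2, N6, O4, C8 and C7, in the reaction `c1csc([C:2]#[N+:6][O-:4])c1.CC(C)[C:8]#[CH:7]>>CC(C)[c:8]1[o:4][n:6][c:2](-c2cccs2)[cH:7]1`. The step drawn here, read from left to right, is a 1,3-dipolar cycloaddition of a nitrile oxide to an alkyne. C2 carries the thiophene ring and is drawn with a triple bond to N6, which carries O4. C8 carries the isopropyl group, and C7 is the terminal carbon of the alkyne, bonded to hydrogen. Two bonds form, C2-C7 and O4-C8.

The saddle point and the minima on both sides were optimised at B3LYP-D3(BJ)/def2-SVP in the gas phase, and every other level named here is a single point on those geometries. How high is the barrier at the level of the geometry itself, how large is the reaction energy, and how far do these numbers differ from level to level?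

What follows is electronic energy at B3LYP-D3(BJ)/def2-SVP in the gas phase, with each barrier counted from the separated molecules, wherever nothing else is named. The step faces a barrier that comes to 9.6 kcal/mol above the separated molecules, in electronic energy at B3LYP-D3(BJ)/def2-SVP in the gas phase. Across the whole step, the calculation yields a -82.4 kcal/mol reaction energy between the separate, relaxed molecules of the two sides, in electronic energy at B3LYP-D3(BJ)/def2-SVP in the gas phase.

The single points begin with the level whose name shares its stem with that of the geometry's own. It yields a barrier that comes to 13.7 kcal/mol above the separated molecules, in electronic energy at B3LYP/6-31G(d)//B3LYP-D3(BJ)/def2-SVP in the gas phase. For the two sides of the step, the same single point has a -80.2 kcal/mol reaction energy between the separate, relaxed molecules of the two sides, in electronic energy at B3LYP/6-31G(d)//B3LYP-D3(BJ)/def2-SVP in the gas phase. Put as a shift, going from B3LYP-D3(BJ)/def2-SVP to B3LYP/6-31G(d)//B3LYP-D3(BJ)/def2-SVP, in electronic energy in the gas phase, raises the barrier, counted from the separated molecules, by 4.1 kcal/mol.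

Two levels then share one functional and differ in basis set. The one that keeps the basis set of the geometry yields a barrier that comes to 13.6 kcal/mol above the separated molecules, in electronic energy at ωB97X-D/def2-SVP//B3LYP-D3(BJ)/def2-SVP in the gas phase. Its figure for the two sides is a -89.1 kcal/mol reaction energy between the separate, relaxed molecules of the two sides, in electronic energy at ωB97X-D/def2-SVP//B3LYP-D3(BJ)/def2-SVP in the gas phase. As a shift, going from B3LYP-D3(BJ)/def2-SVP to ωB97X-D/def2-SVP//B3LYP-D3(BJ)/def2-SVP, in electronic energy in the gas phase, raises the barrier, counted from the separated molecules, by 4.0 kcal/mol.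

The other member of the pair has a barrier that comes to 15.0 kcal/mol above the separated molecules, in electronic energy at ωB97X-D/6-311+G(d,p)//B3LYP-D3(BJ)/def2-SVP in the gas phase. Beside it stands a -83.8 kcal/mol reaction energy between the separate, relaxed molecules of the two sides, in electronic energy at ωB97X-D/6-311+G(d,p)//B3LYP-D3(BJ)/def2-SVP in the gas phase. Here, going from B3LYP-D3(BJ)/def2-SVP to ωB97X-D/6-311+G(d,p)//B3LYP-D3(BJ)/def2-SVP, in electronic energy in the gas phase, raises the barrier, counted from the separated molecules, by 5.4 kcal/mol.

One functional remains. Its single point has a barrier that comes to 17.0 kcal/mol above the separated molecules, in electronic energy at M06-2X/def2-TZVP//B3LYP-D3(BJ)/def2-SVP in the gas phase. The two sides of the step stand at a -81.9 kcal/mol reaction energy between the separate, relaxed molecules of the two sides, in electronic energy at M06-2X/def2-TZVP//B3LYP-D3(BJ)/def2-SVP in the gas phase. For this last single point, going from B3LYP-D3(BJ)/def2-SVP to M06-2X/def2-TZVP//B3LYP-D3(BJ)/def2-SVP, in electronic energy in the gas phase, raises the barrier, counted from the separated molecules, by 7.4 kcal/mol.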